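`COC(=O)C[C:2]1=[CH:3][N:5](C(=O)OC)[CH2:9]1`

What has to be made and broken around N5, C3, C2 and C9 can be read off the drawing: `COC(=O)C[C:2]1=[CH:3][N:5](C(=O)OC)[CH2:9]1>>COC(=O)C[C:2](/[CH:3]=[N:5]/C(=O)OC)=[CH2:9]`. N5-C9 breaks. N5-C3 rises to a double bond, C2-C9 rises to a double bond, and C3-C2 drops to a single bond. The reactant holds a four-membered ring; C2 carries a side chain ending in an ester group, and N5 carries a methoxycarbonyl group. The product is an open chain. As drawn, from left to right, this step is a ring opening of N-acyl-2-azetines to N-acyl-1-azadienes.

A sceptic needs three things before trusting any figure for this step. How high is the saddle point? Where does the product lie relative to the reactant? And how far does each number differ from one level of theory to another?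

The saddle point and the minima on both sides were optimised at B3LYP-D3(BJ)/def2-SVP, and every other level here is a single point on those structures. Unless something else is named, barriers are counted from the reactant at its lowest located minimum and given in electronic energy, in the gas phase, at B3LYP-D3(BJ)/def2-SVP. In the calculation, the saddle point carries a barrier of 35.0 kcal/mol above the reactant at its lowest located minimum, in electronic energy at B3LYP-D3(BJ)/def2-SVP in the gas phase. The product side comes with a -13.5 kcal/mol reaction energy between the reactant and the product, each at its lowest located minimum, in electronic energy at B3LYP-D3(BJ)/def2-SVP in the gas phase.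

Is the barrier tied to that level? To find out, keep the structures and turn to M06-2X/6-31G(d). The computed saddle point now carries a barrier of 38.8 kcal/mol above the reactant at its lowest located minimum, in electronic energy at M06-2X/6-31G(d)//B3LYP-D3(BJ)/def2-SVP in the gas phase. The product side comes with a -12.0 kcal/mol reaction energy between the reactant and the product, each at its lowest located minimum, in electronic energy at M06-2X/6-31G(d)//B3LYP-D3(BJ)/def2-SVP in the gas phase. What is the shift against the level of the optimisation? In electronic energy in the gas phase, the change from B3LYP-D3(BJ)/def2-SVP to M06-2X/6-31G(d)//B3LYP-D3(BJ)/def2-SVP raises the barrier, counted from the reactant at its lowest located minimum, by 3.8 kcal/mol.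

One question remains: what does a second basis set give with M06-2X? The level to ask is M06-2X/def2-TZVP. Its saddle point carries a barrier of 38.7 kcal/mol above the reactant at its lowest located minimum, in electronic energy at M06-2X/def2-TZVP//B3LYP-D3(BJ)/def2-SVP in the gas phase. The product side comes with a -12.4 kcal/mol reaction energy between the reactant and the product, each at its lowest located minimum, in electronic energy at M06-2X/def2-TZVP//B3LYP-D3(BJ)/def2-SVP in the gas phase. Measured once more against the level of the optimisation, in electronic energy in the gas phase, the change from B3LYP-D3(BJ)/def2-SVP to M06-2X/def2-TZVP//B3LYP-D3(BJ)/def2-SVP raises the barrier, counted from the reactant at its lowest located minimum, by 3.7 kcal/mol.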